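Start with the drawing, and with what sits on and next to the atoms that react: `C/[CH:5]=[CH:2]/[CH:4]=[CH2:1].N#C[C:8]#[C:3]C#N>>C[C@H:5]1[CH:2]=[CH:4][CH2:1][C:8](C#N)=[C:3]1C#N`. The step drawn here, read from left to right, is a Diels-Alder reaction with an alkyne as the dienophile. What do you see on the left? The molecule `[CH2:1]=[CH:4]/[CH:2]=[CH:5]/C` is the diene, a chain of four carbons, C1, C4, C2 and C5, with the double bonds C1-C4 and C2-C5 joined by the single bond C4-C2. C1 is a bare methylene end, with two hydrogens and no substituent. C4 and C2 carry one hydrogen each. C5, the other end, carries one hydrogen and a methyl group, so the two ends of the diene differ. And the partner? The molecule `N#C[C:8]#[C:3]C#N` is the alkyne: C8 and C3 are joined by a triple bond, and each of them bears a cyano group, so its two ends are alike as drawn. Each cyano group is attached through its carbon, and neither takes part in the bonds that change. Which atom meets which? By the labels, C1-C8 forms and C5-C3 forms, two new bonds between the partners. What happens to the bonds already there? C1-C4 drops to a single bond. C2-C5 drops to a single bond. C4-C2 rises to a double bond. C8-C3 drops to a double bond. At the saddle point the reacting atoms form a ring of six atoms. The product, `C[C@H:5]1[CH:2]=[CH:4][CH2:1][C:8](C#N)=[C:3]1C#N`, has a new six-membered carbon ring. In it C1 is a ring methylene, C5 bears the methyl group and one hydrogen and is a stereocentre as drawn, and C8 and C3 hold their cyano groups on a ring double bond. Electronic energies in the gas phase, barriers from the separated molecules; both levels on geometries from B3LYP-D3(BJ)/def2-SVP. This step's barrier reads 14.0 kcal/mol at M06-2X/def2-TZVP and 14.4 kcal/mol at ωB97M-V/def2-TZVP, a move by +0.4 kcal/mol. Over 78 steps of the class, computed alike, that change has a median of +0.1 kcal/mol; its middle eight tenths run from -0.5 kcal/mol to +0.7 kcal/mol: this step lies inside that span. A small median move, +0.1 kcal/mol: on a next step of this class computed alike allow for 0.6 kcal/mol around the barrier at M06-2X/def2-TZVP with the median added: so near the sum came to the barrier at ωB97M-V/def2-TZVP in eight of ten or more of these steps. For this step the sum is 14.1 kcal/mol and the barrier at ωB97M-V/def2-TZVP 14.4 kcal/mol: 0.3 kcal/mol apart, within the allowance.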